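Start with what is drawn. The dipole `N#C[C:3]#[N+:7][O-:1]` is a chain that carries a cyano group on C3, with N7 bearing the formal positive charge and O1 the negative one. Its partner `C[C:5]1=[CH:6]CCCC1=O` is a six-membered ring ketone. C5 carries a methyl group and sits next to the carbonyl carbon, and C6 carries one hydrogen and a ring methylene. In the product `C[C@:5]12C(=O)CCC[C@H:6]1[O:1][N:7]=[C:3]2C#N` C3-C5 forms and O1-C6 forms, so a five-membered ring is fused onto the cyclohexanone. C5 ends up bonded to four carbons.

The forecaster reasoned that the cyano group would make the dipole very reactive. It thought that the conjugated alkene would be a poor electronic partner for such a dipole, which should keep the barrier from being especially low. The forecaster judged that building a fully substituted C5 would add some cost. For the reaction energy the forecaster argued that trading two pi bonds for two sigma bonds should release a great deal of energy, and it thought that the ring fusion, the lost conjugation of the ketone and the new quaternary carbon would take some of that back.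

Now to the energies, with the convention stated once: what follows is electronic energy at ωB97M-V/def2-TZVP on geometries from B3LYP-D3(BJ)/def2-SVP in the gas phase wherever nothing else is named, with each barrier counted from the separated molecules. For the saddle point the calculation finds a barrier of 12.7 kcal/mol in electronic energy above the separated molecules at ωB97M-V/def2-TZVP//B3LYP-D3(BJ)/def2-SVP in the gas phase. On the height of that climb, the blind forecast of 15.0 kcal/mol for the barrier in electronic energy above the separated molecules at ωB97M-V/def2-TZVP//B3LYP-D3(BJ)/def2-SVP in the gas phase was 2.3 kcal/mol too high. The product side comes with a reaction energy in electronic energy between the separate, relaxed molecules of the two sides at ωB97M-V/def2-TZVP//B3LYP-D3(BJ)/def2-SVP in the gas phase that comes to -47.6 kcal/mol. The blind forecast of -40.0 kcal/mol for the reaction energy in electronic energy between the separate, relaxed molecules of the two sides at ωB97M-V/def2-TZVP//B3LYP-D3(BJ)/def2-SVP in the gas phase was 7.6 kcal/mol too high.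

The same saddle point can be quoted in other kinds of energy. Zero-point energy is the vibrational energy that a molecule keeps even at absolute zero. Adding it gives a barrier of 12.7 kcal/mol in electronic energy with zero-point energy above the separated molecules at ωB97M-V/def2-TZVP//B3LYP-D3(BJ)/def2-SVP in the gas phase. The enthalpy version is a barrier of 12.3 kcal/mol in enthalpy above the separated molecules at ωB97M-V/def2-TZVP//B3LYP-D3(BJ)/def2-SVP in the gas phase. Free energy is another matter: going from electronic energy to free energy (harmonic, 1 atm) at B3LYP-D3(BJ)/def2-SVP in the gas phase raises the barrier, counted from the separated molecules, by 11.3 kcal/mol. With the low modes treated differently and the standard state changed, one arrives at a barrier of 22.7 kcal/mol in free energy (low modes after Grimme, 1 M) above the separated molecules at ωB97M-V/def2-TZVP//B3LYP-D3(BJ)/def2-SVP in the gas phase.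

Then there is the starting point of the count. The two partners can form a complex on the way to the saddle point, and from there the computed result is a barrier of 18.0 kcal/mol in electronic energy above the complex of the two partners at ωB97M-V/def2-TZVP//B3LYP-D3(BJ)/def2-SVP in the gas phase.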